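Here is the step on the board, `CC(C)(c1ccoc1)[C:6]#[CH:5].C[S:7][OH:1]>>CC(C)(c1ccoc1)[C:6](=[CH2:5])[S@:7](C)=[O:1]`, and we begin with the bonds it has to make and break: C5-H1 forms, C6-S7 forms, O1-H1 breaks. H1 moves from O1 to the terminal carbon C5, and the sulfur S7 attaches to the inner carbon C6. S7 keeps its methyl group and keeps O1, and on the product side the drawing shows a double bond between those two atoms. The triple bond between C5 and C6 is drawn as a double bond in the product. The carbon next to the triple bond carries two methyl groups and a five-membered ring with one oxygen in it, and nothing in that group changes in the drawing.

The step drawn here, read from left to right, is a syn addition of a sulfenic acid to an alkyne over five centres, giving the vinyl sulfoxide.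

Three things stay open on the board. How high is the barrier to this saddle point? From which starting point do we count it? And how does the number move when the same structures go to another level of theory?

We agree on terms: the level here is ωB97M-V/def2-TZVP//B3LYP-D3(BJ)/def2-SVP in the gas phase and the kind of energy electronic energy, save where another is named; a barrier is measured from the separated molecules. The calculation gives a 9.3 kcal/mol barrier at ωB97M-V/def2-TZVP//B3LYP-D3(BJ)/def2-SVP in the gas phase, in electronic energy, above the separated molecules.

The two partners also form a complex, and that minimum stands at the reactant end of the path. The same saddle point carries a 17.7 kcal/mol barrier at ωB97M-V/def2-TZVP//B3LYP-D3(BJ)/def2-SVP in the gas phase, in electronic energy, above the complex of the two partners. The saddle point is one and the same in both counts; what we have moved is the reference. How far apart do the two zeros lie at the level of the geometries? Counted from the complex of the two partners the barrier in electronic energy at B3LYP-D3(BJ)/def2-SVP in the gas phase is 11.2 kcal/mol higher than counted from the separated molecules. One caution: in a basis of this size each partner borrows the other's basis functions once the two are close, which lowers the complex and the transition state by a few kcal/mol against the separated molecules (basis-set superposition).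

Now we hold the structures fixed and change only the way the energy is evaluated on them. What does each method give? One set of structures, the saddle point and the minima on both sides as optimised at B3LYP-D3(BJ)/def2-SVP, gives a barrier in electronic energy above the separated molecules in the gas phase of 3.3 kcal/mol at B3LYP-D3(BJ)/def2-SVP, 5.7 kcal/mol at B3LYP-D3(BJ)/def2-TZVP, 9.8 kcal/mol at M06-2X/def2-TZVP, 10.1 kcal/mol at ωB97X-D/def2-TZVP and 9.3 kcal/mol at ωB97M-V/def2-TZVP.

Beside that row we write the shifts against the geometry's own level. From B3LYP-D3(BJ)/def2-SVP to B3LYP-D3(BJ)/def2-TZVP//B3LYP-D3(BJ)/def2-SVP the barrier, counted from the separated molecules, rises by 2.4 kcal/mol; both barriers are in electronic energy in the gas phase. On the line below, from B3LYP-D3(BJ)/def2-SVP to M06-2X/def2-TZVP//B3LYP-D3(BJ)/def2-SVP the barrier, counted from the separated molecules, rises by 6.5 kcal/mol; both barriers are in electronic energy in the gas phase. One line further down, from B3LYP-D3(BJ)/def2-SVP to ωB97X-D/def2-TZVP//B3LYP-D3(BJ)/def2-SVP the barrier, counted from the separated molecules, rises by 6.8 kcal/mol; both barriers are in electronic energy in the gas phase.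

Where does the step lead, once the vinyl sulfoxide stands at the far end of the path? The step has a reaction energy of -16.4 kcal/mol at B3LYP-D3(BJ)/def2-SVP in the gas phase, in electronic energy, between the minima at the two ends of the path. It also has a reaction energy of -22.9 kcal/mol at ωB97M-V/def2-TZVP//B3LYP-D3(BJ)/def2-SVP in the gas phase, in electronic energy, between the minima at the two ends of the path.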